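In the reaction `C=CC[N+:1](=[CH2:9])[O-:5].CCC[CH:4]=[CH2:3]>>C=CC[N:1]1[CH2:9][CH2:3][C@@H:4](CCC)[O:5]1`, the nitrogen N1 carries an allyl group and is double-bonded to the methylene carbon C9 and single-bonded to the oxygen O5; as drawn, N1 bears a formal positive charge and O5 a formal negative one. The second partner has a methylene end at C3, with no substituent on it, while its neighbour C4 carries one hydrogen and a propyl group. The step drawn here, read from left to right, is a 1,3-dipolar cycloaddition of a nitrone to an alkene.

As drawn, two bonds form, C9-C3 and O5-C4. C9-N1 drops to a single bond, and C3-C4 drops to a single bond. N1-O5 is drawn as a single bond on both sides of the arrow. The nitrone contributes C9, N1 and O5, the alkene C3 and C4. The product holds a ring of five atoms, N1, C9, C3, C4 and O5, with the allyl group still on N1 and the propyl group on C4. The two methylene carbons C9 and C3 are thus joined to each other, and the oxygen O5 to the carbon that bears the propyl group. The double bond of the allyl group appears on both sides of the arrow as drawn. The transition state treated here is the exo one, with the propyl group as reference.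

The drawing gives no energy and no distance along the path; those come from the calculation. For the energies along the path, here the level is B3LYP-D3(BJ)/def2-SVP in the gas phase, energies are told in electronic energy and a barrier is measured from the complex of the two partners, save where something else is named. The bond orders are of Wiberg's kind, in the IAO basis and the charges are IAO charges. The pairs to watch are C9 with C3 and O5 with C4. Along the way, the calculation finds that once 23% of the stretch of the path in which the bonds change lies behind, the electronic energy at B3LYP-D3(BJ)/def2-SVP in the gas phase has come to 7.2 kcal/mol above the complex of the two partners; C9-C3 measures 2.56 Å (bond order 0.11), O5-C4 measures 2.42 Å (0.11).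

Where does the transition state lie? 49% of the stretch of the path in which the bonds change lies before the transition state. Early or late is judged here by the bond orders: on average the two forming bonds have come 36% of their way at the transition state (early under 40%, late over 60%), which makes it early; the place on the way, in per cent of the stretch, is a second measure. Along the path the bonds change in one stage.

How high is the barrier at that point? The calculation gives an 11.8 kcal/mol barrier at B3LYP-D3(BJ)/def2-SVP in the gas phase, in electronic energy, above the complex of the two partners. Beside it stands a 15.1 kcal/mol barrier at ωB97M-V/def2-TZVP//B3LYP-D3(BJ)/def2-SVP in the gas phase, in electronic energy, above the complex of the two partners.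

What do C9-C3 and O5-C4 come to near the close of the stretch? There, once 98% of the stretch of the path in which the bonds change lies behind, the electronic energy at B3LYP-D3(BJ)/def2-SVP in the gas phase has come to 19.8 kcal/mol below the complex of the two partners; C9-C3 measures 1.57 Å (bond order 0.96), O5-C4 measures 1.62 Å (0.84). From the point at 98% of that stretch the energy has 7.6 kcal/mol yet to fall to the minimum at the product end of the path. The step as a whole carries a -27.4 kcal/mol reaction energy at B3LYP-D3(BJ)/def2-SVP in the gas phase, in electronic energy, between the minima at the two ends of the path.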